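I start with the bonds in `c1ccc([C:7]#[N+:9][N-:1][C:3](c2ccco2)=[O:4])cc1>>c1ccc(-[c:7]2[o:4][c:3](-c3ccco3)[n:1][n:9]2)cc1`. C7-O4 forms. That is the one new bond, and nothing breaks outright. C3-O4 drops to a single bond. N1-C3 rises to a double bond. C7-N9 is drawn triple on the left and double in the ring on the right. On the left, N9 carries a formal plus charge and N1 a formal minus charge. In the product both charges are gone. O4 starts as the carbonyl oxygen on C3 and ends as the ring oxygen between C3 and C7. The two nitrogens stay bonded to each other. The phenyl group stays on C7 and the furan ring stays on C3. The new ring in the product has five atoms.

The step drawn here, read from left to right, is a ring closure of an N-acyl nitrile imine to a 1,3,4-oxadiazole.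

Three things are open. How high is the barrier? From where do I count it? How far does the number move when I change the level of theory or the medium?

I need an energy now. Unless something else is named, an energy here is an electronic energy at ωB97M-V/def2-TZVP on geometries from B3LYP-D3(BJ)/def2-SVP in the gas phase, and a barrier is counted from the reactant at its lowest located minimum. For this saddle point the calculation finds a barrier in electronic energy above the reactant at its lowest located minimum at ωB97M-V/def2-TZVP//B3LYP-D3(BJ)/def2-SVP in the gas phase that comes to 5.6 kcal/mol.

Now the starting point. This is one molecule, with no second partner to separate from. The reactant end of the path is a minimum of its own. The same saddle point has a barrier in electronic energy above the minimum at the reactant end of the path at ωB97M-V/def2-TZVP//B3LYP-D3(BJ)/def2-SVP in the gas phase that comes to 5.4 kcal/mol.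

Next comes the level. I keep the geometries and change the energy method. With the saddle point and the minima on both sides kept as optimised at B3LYP-D3(BJ)/def2-SVP, the barrier in electronic energy above the reactant at its lowest located minimum in the gas phase comes to 7.0 kcal/mol at B3LYP-D3(BJ)/def2-SVP, 4.9 kcal/mol at B3LYP-D3(BJ)/6-31G(d), 8.6 kcal/mol at M06-2X/6-311+G(d,p), 7.5 kcal/mol at PBE0-D3(BJ)/def2-SVP and 5.6 kcal/mol at ωB97M-V/def2-TZVP.

I now hold each one against the level of the geometries. I stay with the same functional and swap the basis set. Going from B3LYP-D3(BJ)/def2-SVP to B3LYP-D3(BJ)/6-31G(d)//B3LYP-D3(BJ)/def2-SVP, in electronic energy in the gas phase, lowers the barrier, counted from the reactant at its lowest located minimum, by 2.1 kcal/mol. Then I swap both functional and basis set. Going from B3LYP-D3(BJ)/def2-SVP to M06-2X/6-311+G(d,p)//B3LYP-D3(BJ)/def2-SVP, in electronic energy in the gas phase, raises the barrier, counted from the reactant at its lowest located minimum, by 1.6 kcal/mol. Then I swap the functional alone. Going from B3LYP-D3(BJ)/def2-SVP to PBE0-D3(BJ)/def2-SVP//B3LYP-D3(BJ)/def2-SVP, in electronic energy in the gas phase, moves the barrier, counted from the reactant at its lowest located minimum, by 0.5 kcal/mol, which counts as about the same.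

The medium comes last, and I try two continuum models for each solvent. Going from the gas phase to a conductor-like polarizable continuum model of acetonitrile at B3LYP-D3(BJ)/def2-SVP, in electronic energy, raises the barrier, counted from the reactant at its lowest located minimum, by 1.3 kcal/mol, and going from the gas phase to the SMD (solvation model based on density) continuum model of acetonitrile at B3LYP-D3(BJ)/def2-SVP, in electronic energy, raises the barrier, counted from the reactant at its lowest located minimum, by 1.5 kcal/mol. I change the solvent and go through both models again. Going from the gas phase to a conductor-like polarizable continuum model of toluene at B3LYP-D3(BJ)/def2-SVP, in electronic energy, moves the barrier, counted from the reactant at its lowest located minimum, by 0.7 kcal/mol, which counts as about the same, and going from the gas phase to the SMD (solvation model based on density) continuum model of toluene at B3LYP-D3(BJ)/def2-SVP, in electronic energy, raises the barrier, counted from the reactant at its lowest located minimum, by 1.5 kcal/mol.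

Where does the step lead? It ends at the closed ring. The step shows a reaction energy of -39.3 kcal/mol in electronic energy between the minima at the two ends of the path at ωB97M-V/def2-TZVP//B3LYP-D3(BJ)/def2-SVP in the gas phase. It also shows a reaction energy of -30.8 kcal/mol in electronic energy between the minima at the two ends of the path at B3LYP-D3(BJ)/def2-SVP in the gas phase.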